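Student: If somebody saw only the drawn structures of this step, how close would they come to the saddle point and its height?

The forecaster could see the two reactants, `N=[C:6]=[N:3][CH:8]=[CH2:2]` and `C=[CH2:9]`, the single product `[H]/N=[C:6](/[N:3]=[CH:8]\[CH3:2])[CH:9]=C`, and the list of bonds that change. It could see no energy, no distance and no bond order. Let us read the drawings ourselves to begin with. Between the reactants and the product two bonds form, C2-H9 and C6-C9, and one bond breaks, C9-H9. In the chain of the nitrogen-bearing reactant, C6-N3 drops to a single bond, C8-N3 rises to a double bond, and C2-C8 drops to a single bond. In the product C2 belongs to a methyl group. The reacting atoms C2, C8, N3, C6, C9 and H9 make up a ring of six atoms at the transition state.

Now the reasoning toward the guesses. The forecaster reasoned that the hydrogen to be handed over is vinylic and sits on a strong bond. It expected the breaking of that bond to be the costliest part of the step. The forecaster judged the central carbon C6 to be a good acceptor, and it thought that the chain through N3 would let the changes spread out. It expected the new carbon-carbon bond and the new carbon-nitrogen double bond to make the step give off energy, which should pull the transition state back toward the reactant side of where the hydrogen transfer alone would place it. From these two opposing pulls the forecaster concluded that the barrier would be high without being prohibitive. It pictured the hydrogen roughly in the middle between its two carbons, with the bond to C9 stretched and the bond to C2 expected to be a little longer than that. The forecaster guessed a central position for the transition state overall.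

The RGD1 data set reports no path followed from this saddle point at a DFT level; it assigned the saddle point to this reaction with a trained classifier. The saddle point and the energies are the set's: electronic energies at B3LYP-D3/TZVP in the gas phase, each side as the set optimised it, each molecule on its own. Ours, at B3LYP-D3(BJ)/def2-SVP on the set's geometries, are the bond orders (Wiberg, IAO basis) and the IAO charges.

We take the hydrogen before anything else. The optimised saddle point has a C9-H9 distance of 1.22 Å at the transition state. On that breaking bond: the forecast of 1.40 Å for C9-H9 was 0.18 Å too long. The partner carbon on the other side of the hydrogen is C2, and the geometry shows a C2-H9 distance of 1.68 Å. The forecast of 1.45 Å for C2-H9 was 0.23 Å too short. The carbon-carbon contact completes the ring, with a C6-C9 distance of 1.75 Å.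

Distances are one view of the picture, bond orders another. For the hydrogen's two bonds, C9-H9 has made 34% of its change in bond order, and C2-H9 has made 26% of its change in bond order. For the carbon-carbon bond, C6-C9 has made 62% of its change in bond order. Averaged over these bonds, the three forming and breaking bonds have made 41% of their change in bond order on average. As to where that places the saddle point between the two sides, the blind forecast that the transition state would be central holds: the saddle point is central.

The energies come next. The product side gives a reaction energy that comes to -22.1 kcal/mol. For the back reaction there is a 64.6 kcal/mol reverse barrier above the product. In the forward direction the calculation finds a barrier above the separate reactants that comes to 42.5 kcal/mol. Set against that height, the blind forecast of 41.0 kcal/mol for the barrier was 1.5 kcal/mol too low, which counts as a hit.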